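On seeing the structures, the forecaster thought of an acyl shift joined to a ring opening. It pictured the carbamoyl group leaving the carbamate oxygen for a ring carbon of the epoxide.

What do the drawn structures say? The reactant `C[CH:5]1O[CH:4]1[O:2][C:3](N)=O` holds a three-membered ring made of C5, C4 and an oxygen. C5 bears a methyl group. C4 bears O2, and O2 is bonded to the carbamoyl carbon C3. In the product `C[CH:5](O[CH:4]=[O:2])[C:3](N)=O` the three-membered ring is gone. C4-C5 breaks, C3-O2 breaks, and C5-C3 forms. C4-O2 rises to a double bond, so the product shows a formate ester next to a primary amide. The reacting atoms C5, C4, O2 and C3 form a ring of four atoms at the transition state.

How high would the barrier be? The forecaster reasoned that opening the small ring and making a strong carbonyl group at C4 should leave the product the more stable side, and it reasoned that this should bring the barrier down. Against that, the forecaster argued that cutting two bonds while building a third in a small cyclic array would give poor orbital alignment and a loss of bonding at the transition state. It thought that the amide nitrogen would support C3 more in the reactant than in the migrating fragment. The forecaster judged that an unassisted gas-phase epoxide opening should be costly.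

How long would the changing bonds be? The forecaster expected C3-O2 to be stretched beyond its normal length but still partly bonded. It expected C5-C3 to be still long.

Where would the transition state stand? The forecaster reasoned that breaking and making should be comparably advanced, and that the geometric demands of the cyclic array would offset the energy released. On those reasons it guessed a central transition state.

What does the saddle point look like? The calculation gives C4-C5 at 1.69 Å and C3-O2 at 1.98 Å and C5-C3 at 2.22 Å at the transition state. For what comes next, bond orders are Wiberg bond orders in the IAO basis and charges are IAO charges, at B3LYP-D3(BJ)/def2-SVP on the data set's geometries. The breaking ring bond shows a C4-C5 bond order of 0.53 at the transition state, and the carbonyl in the making shows a C4-O2 bond order of 1.23. On the two breaking bonds: the bond order of C3-O2 at the transition state, 0.26, is smaller than that of C4-C5, 0.53.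

How far has each bond come? In shares of the change, C3-O2 stands at 76% of its change in bond order at the transition state, C4-C5 stands at 45% of its change in bond order, and C5-C3 stands at 25% of its change in bond order. By these shares breaking runs ahead of making, whereas the forecaster had expected the two to be comparably advanced. Over the set, on average the three forming and breaking bonds stand at 49% of their change in bond order.

Where does the charge sit? The calculation gives C3 with a charge of 0.56 e and O2 with a charge of -0.57 e.

What are the energies? A word on convention: unless something else is named, an energy here is an electronic energy at B3LYP-D3/TZVP in the gas phase, and a barrier is counted from the reactant as the data set optimised it on its own. The RGD1 data set reports no path followed from this saddle point at a DFT level; it assigned the saddle point to this reaction with a trained classifier; the energies, at B3LYP-D3/TZVP, are the set's own, and the bond orders and charges are ours, at B3LYP-D3(BJ)/def2-SVP on the set's geometries. The data set lists this step in the opposite direction: the side told here as the reactant is the one that it lists as the product, and the barrier told here is counted from the data set's own energies of the saddle point and of that side. The calculation gives a barrier in electronic energy at B3LYP-D3/TZVP in the gas phase (above the reactant as the data set optimised it on its own) that comes to 74.3 kcal/mol. Between the two sides it gives a -26.5 kcal/mol reaction energy in electronic energy at B3LYP-D3/TZVP in the gas phase (between the molecules of the two sides, each as the data set optimised it on its own). For the way back it gives a reverse barrier of 100.9 kcal/mol in electronic energy at B3LYP-D3/TZVP in the gas phase (above the product as the data set optimised it on its own).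

What became of each item? On the barrier: the blind forecast of 40.0 kcal/mol for the barrier in electronic energy at B3LYP-D3/TZVP in the gas phase (above the reactant as the data set optimised it on its own) lies 34.3 kcal/mol under the calculated value. On the breaking carbon-oxygen bond: the blind forecast of 1.85 Å for C3-O2 at the transition state is 0.13 Å shorter than the calculated value and counts as a hit. On the new carbon-carbon bond: the forecast of 2.15 Å for C5-C3 is 0.07 Å shorter than the calculated value and counts as a hit. On the position of the saddle point: the blind forecast that the transition state would be central holds: the saddle point is central.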